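`COC(=O)[C:6]1=[C:7](c2ccccc2)[N:8](C)[C:5](=[O:4])[C:10]1=[O:1]`

Start with the drawing, as I would at the bench with a pencil. The starting material is a five-membered ring of one nitrogen and four carbons. C5 is a carbonyl carbon, double-bonded to O4, with N8 on one side and C10 on the other. N8 carries a methyl group. C10 is a second carbonyl carbon, double-bonded to O1, and it is bonded directly to C5. C6 carries the methyl ester, C7 carries the phenyl ring, and a double bond joins C6 to C7.

The step as drawn is `COC(=O)[C:6]1=[C:7](c2ccccc2)[N:8](C)[C:5](=[O:4])[C:10]1=[O:1]>>COC(=O)[C:6](/[C:7](c1ccccc1)=[N:8]/C)=[C:10]=[O:1].[C-:5]#[O+:4]`.

As drawn, from left to right, this step is a loss of carbon monoxide from a pyrrole-2,3-dione to an imidoylketene.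

Now follow the atoms. C5 and O4 leave as carbon monoxide, so two bonds break: N8-C5 and C5-C10. The ring opens. On the product side, N8-C7 rises to a double bond, C6-C7 drops to a single bond, C10-C6 rises to a double bond, and C5-O4 rises to a triple bond. N8 keeps its methyl group, C7 its phenyl ring and C6 its ester.

The saddle point of this step is one structure, yet its barrier can be quoted as several numbers. How high is the barrier? Which number does a person mean when quoting it? How far does that number move with the method, and how far with a solvent?

To fix the terms, unless something else is named, an energy here is an electronic energy at ωB97M-V/def2-TZVP on geometries from B3LYP-D3(BJ)/def2-SVP in the gas phase, and a barrier is counted from the reactant at its lowest located minimum. On that footing, the calculation arrives at a barrier of 43.0 kcal/mol in electronic energy above the reactant at its lowest located minimum at ωB97M-V/def2-TZVP//B3LYP-D3(BJ)/def2-SVP in the gas phase.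

Next comes the question of what other methods make of the same structures. Across the methods on hand, the barrier in electronic energy above the reactant at its lowest located minimum in the gas phase, always with the saddle point and the minima on both sides as optimised at B3LYP-D3(BJ)/def2-SVP, comes to 46.0 kcal/mol at B3LYP-D3(BJ)/def2-SVP, 43.4 kcal/mol at B3LYP-D3(BJ)/6-31G(d), 40.9 kcal/mol at B3LYP-D3(BJ)/def2-TZVP, 43.0 kcal/mol at M06-2X/def2-TZVP and 43.0 kcal/mol at ωB97M-V/def2-TZVP.

Each of those figures can also be read as a shift away from the method that produced the geometries. Set against B3LYP-D3(BJ)/def2-SVP, B3LYP-D3(BJ)/6-31G(d)//B3LYP-D3(BJ)/def2-SVP lowers the barrier, counted from the reactant at its lowest located minimum, by 2.6 kcal/mol, both in electronic energy in the gas phase. Likewise, set against B3LYP-D3(BJ)/def2-SVP, B3LYP-D3(BJ)/def2-TZVP//B3LYP-D3(BJ)/def2-SVP lowers the barrier, counted from the reactant at its lowest located minimum, by 5.1 kcal/mol, both in electronic energy in the gas phase. In the same way, set against B3LYP-D3(BJ)/def2-SVP, M06-2X/def2-TZVP//B3LYP-D3(BJ)/def2-SVP lowers the barrier, counted from the reactant at its lowest located minimum, by 3.0 kcal/mol, both in electronic energy in the gas phase.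

Last comes a surrounding solvent, handled with two continuum models for each of two solvents. For the first solvent, going from the gas phase to a conductor-like polarizable continuum model of acetonitrile at B3LYP-D3(BJ)/def2-SVP, in electronic energy, raises the barrier, counted from the reactant at its lowest located minimum, by 5.6 kcal/mol, and going from the gas phase to the SMD (solvation model based on density) continuum model of acetonitrile at B3LYP-D3(BJ)/def2-SVP, in electronic energy, raises the barrier, counted from the reactant at its lowest located minimum, by 7.0 kcal/mol. For the second, going from the gas phase to a conductor-like polarizable continuum model of toluene at B3LYP-D3(BJ)/def2-SVP, in electronic energy, raises the barrier, counted from the reactant at its lowest located minimum, by 3.0 kcal/mol, and going from the gas phase to the SMD (solvation model based on density) continuum model of toluene at B3LYP-D3(BJ)/def2-SVP, in electronic energy, raises the barrier, counted from the reactant at its lowest located minimum, by 4.6 kcal/mol.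

Where does the step lead? The step has a 36.6 kcal/mol reaction energy in electronic energy between the minima at the two ends of the path at B3LYP-D3(BJ)/def2-SVP in the gas phase. It also has a 27.0 kcal/mol reaction energy in electronic energy between the minima at the two ends of the path at ωB97M-V/def2-TZVP//B3LYP-D3(BJ)/def2-SVP in the gas phase.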